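`COC(=O)[CH:4]=[N+:8]=[N-:3].C/[N:7]=[CH:6]/CCC#N`

Question: what is the barrier of this step, and what does its number depend on?

The diazo carbon C4 carries an ester group and one hydrogen. It is bonded to N8, which bears the formal positive charge, and N8 is bonded in turn to the terminal N3, which bears the formal negative charge. In the imine, N7 carries a methyl group, while C6 carries one hydrogen and a chain of two methylene units that ends in a cyano group. The reaction as drawn is `COC(=O)[CH:4]=[N+:8]=[N-:3].C/[N:7]=[CH:6]/CCC#N>>COC(=O)[C@@H:4]1[N:8]=[N:3][N:7](C)[C@H:6]1CCC#N`. As drawn, from left to right, this step is a 1,3-dipolar cycloaddition of a diazo compound to an imine.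

Two bonds form, C4-C6 and N3-N7, and they close a ring of five atoms: C4, N8, N3, N7 and C6. C6-N7 drops to a single bond. C4-N8 drops to a single bond as well. The product as drawn carries no formal charges.

How high does the saddle point of this step lie? From which starting point is that height counted, and how does it move with the level of theory?

For the height, a convention is needed: energies are given in electronic energy at ωB97M-V/def2-TZVP//B3LYP-D3(BJ)/def2-SVP in the gas phase, unless something else is named, and a barrier is counted from the separated molecules. On this count, the step has a 21.1 kcal/mol barrier in electronic energy above the separated molecules at ωB97M-V/def2-TZVP//B3LYP-D3(BJ)/def2-SVP in the gas phase.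

The separated molecules are one zero. The other is the complex of the two partners, the minimum at the reactant end of the path. From that minimum, the same saddle point stands at a 29.3 kcal/mol barrier in electronic energy above the complex of the two partners at ωB97M-V/def2-TZVP//B3LYP-D3(BJ)/def2-SVP in the gas phase.

How far apart do the two zeros lie at the level of the geometries? Counted from the complex of the two partners the barrier in electronic energy at B3LYP-D3(BJ)/def2-SVP in the gas phase is 10.4 kcal/mol higher than counted from the separated molecules. Keep basis-set superposition in mind: with a double-zeta basis, partners that sit close use each other's basis functions, so the complex and the saddle point both come out a few kcal/mol too low relative to the separated molecules.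

Now the zero returns to the separated molecules, and the structures stay as they are. What does each level give? In the calculation, with the saddle point and the minima on both sides kept as optimised at B3LYP-D3(BJ)/def2-SVP, the barrier in electronic energy above the separated molecules in the gas phase comes to 17.8 kcal/mol at B3LYP-D3(BJ)/def2-SVP, 19.4 kcal/mol at PBE0-D3(BJ)/def2-TZVP, 21.1 kcal/mol at ωB97X-D/6-311+G(d,p), 23.6 kcal/mol at ωB97X-D/def2-TZVP and 21.1 kcal/mol at ωB97M-V/def2-TZVP.

Each of these levels can also be set beside the level of the geometries. Set against B3LYP-D3(BJ)/def2-SVP, PBE0-D3(BJ)/def2-TZVP//B3LYP-D3(BJ)/def2-SVP raises the barrier, counted from the separated molecules, by 1.6 kcal/mol, both in electronic energy in the gas phase. Next, set against B3LYP-D3(BJ)/def2-SVP, ωB97X-D/6-311+G(d,p)//B3LYP-D3(BJ)/def2-SVP raises the barrier, counted from the separated molecules, by 3.3 kcal/mol, both in electronic energy in the gas phase. Then, set against B3LYP-D3(BJ)/def2-SVP, ωB97X-D/def2-TZVP//B3LYP-D3(BJ)/def2-SVP raises the barrier, counted from the separated molecules, by 5.8 kcal/mol, both in electronic energy in the gas phase.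

Where does the step lead? The path ends at the ring product `COC(=O)[C@@H]1N=NN(C)[C@H]1CCC#N`. The step closes with a -10.6 kcal/mol reaction energy in electronic energy between the minima at the two ends of the path at ωB97M-V/def2-TZVP//B3LYP-D3(BJ)/def2-SVP in the gas phase. The calculation also gives a -6.3 kcal/mol reaction energy in electronic energy between the minima at the two ends of the path at B3LYP-D3(BJ)/def2-SVP in the gas phase.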